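`C[C@@H:7](C1OCCO1)[C:1](=O)[CH:4]=[N+:3]=[N-:5]>>C[C@@H:7](C1OCCO1)[CH:4]=[C:1]=O.[N:3]#[N:5]`

`C[C@H:7](c1ccco1)[C:1](=O)[CH:4]=[N+:3]=[N-:5]>>C[C@H:7](c1ccco1)[CH:4]=[C:1]=O.[N:3]#[N:5]`

The two reactions drawn here belong to one class: read from left to right, each is a Wolff rearrangement.

Same in both: the molecule is a diazo ketone. C1 is the carbonyl carbon and C4 the diazo carbon, carrying one hydrogen. N3 is the inner nitrogen, N5 the terminal one. C7 sits on the other side of C1 and carries a methyl group and a hydrogen. The same bonds change in the 1,3-dioxolan-2-yl member and the 2-furyl member: C4-N3 breaks, C7-C1 breaks, C7-C4 forms, C1-C4 rises to a double bond, and N3-N5 rises to a triple bond. The one group that differs stands right on C7, an atom that loses one bond and gains another. In the 1,3-dioxolan-2-yl member it is a saturated five-membered ring with two oxygens, joined to C7 through the ring carbon between them. In the 2-furyl member it is a five-membered ring with one oxygen and two carbon-carbon double bonds, joined to C7 through a ring carbon next to that oxygen. No bond of either ring changes as drawn. Each reaction gives two products: a ketene, with C1 still bonded to its oxygen, and a molecule of nitrogen made of N3 and N5.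

For either member a barrier is the height above the reactant at its lowest located minimum; gaps of 1.0 kcal/mol or less are left uncalled; the kind of energy and the medium stay the same throughout: electronic energy, in the gas phase; no structure is optimised anew for either level: the geometries are those of B3LYP-D3(BJ)/def2-SVP.

At M06-2X/def2-TZVP the calculation gives 36.0 kcal/mol for the 1,3-dioxolan-2-yl member and 38.7 kcal/mol for the 2-furyl member; between the two lies a gap of 2.7 kcal/mol, the 1,3-dioxolan-2-yl member being the lower.

For the 1,3-dioxolan-2-yl member the barrier at ωB97M-V/def2-TZVP is 31.6 kcal/mol, for the 2-furyl member it is 35.1 kcal/mol: the 1,3-dioxolan-2-yl member has the lower one, by 3.5 kcal/mol.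

The 1,3-dioxolan-2-yl member's barrier moves by -4.4 kcal/mol from M06-2X/def2-TZVP to ωB97M-V/def2-TZVP, the 2-furyl member's by -3.6 kcal/mol; the gap between the two, counted as the 2-furyl member's barrier less the 1,3-dioxolan-2-yl member's, changes from +2.7 kcal/mol to +3.5 kcal/mol, by 0.8 kcal/mol.

Across 135 counted pairs of 108 reactions in this class, a barrier's move has a median size of 4.1 kcal/mol, a gap's move one of 0.3 kcal/mol, and eight of ten gaps move by no more than 0.5 kcal/mol; the order that is called at M06-2X/def2-TZVP, in 82 pairs, stands at ωB97M-V/def2-TZVP in 81, is turned round in none and is too close to call in 1; this pair is one of those counted.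

With a further pair of the class in view, take the gap at M06-2X/def2-TZVP as the estimate of the gap at ωB97M-V/def2-TZVP, usually to within 0.5 kcal/mol; a barrier by itself moves by 4.1 kcal/mol in the median, at least twice as far as a gap (0.3 kcal/mol); how true either level is lies outside these numbers.

With 0.8 kcal/mol, the move of this pair's gap lies beyond the 0.5 kcal/mol that eight of ten keep; the 1,3-dioxolan-2-yl member has the lower barrier at M06-2X/def2-TZVP and at ωB97M-V/def2-TZVP alike: the order holds.

How often such an estimate holds was counted on some computed cases of the class; for further cases it may hold less often.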